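The forecaster's first look lands on the azo group in this drawing: `CO[C:4]1=[C:5](C2OCCO2)[CH2:3][N:7]=[N:8][CH2:6]1>>CO[C:4]([C:5](C1OCCO1)=[CH2:3])=[CH2:6].[N:7]#[N:8]`. The step drawn here, read from left to right, is a retro-Diels-Alder loss of dinitrogen from a 3,6-dihydropyridazine to a diene.

I read the drawing before anything else. The ring has six atoms: C3, N7, N8, C6, C4 and C5. C4 carries the methoxy group. C5 carries the dioxolane ring. C3 and C6 are the two methylene ends, each bonded to one nitrogen. N7 and N8 share a double bond. C4 and C5 share the other one. Now the changes. C3-N7 breaks. C6-N8 breaks. C3-C5 rises to a double bond. C4-C6 rises to a double bond. C5-C4 drops to a single bond. N8-N7 rises to a triple bond. Dinitrogen leaves and a diene stays behind. That is the inventory, and I commit to it.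

Now for what the forecaster made of it. The forecaster reasoned that dinitrogen is an exceptionally stable fragment. It reasoned that the conjugated diene should add to the driving force. It concluded that the transition state should be early, on the reactant side of the path. Both breaking bonds would be stretched only moderately at that point. The forecaster reasoned that two methylene ends should keep the two lengths close. The forecaster thought the methoxy group could delocalize a little into the developing pi system at C6. It expected C6-N8 to stretch further than C3-N7 on that account. The dioxolane ring was thought to have little effect on the lengths. On the height of the barrier, the forecaster judged that the stabilized product should pull it down. It reasoned that the two carbon-nitrogen bonds must weaken before the nitrogen triple bond develops, and that this should keep the barrier from being negligible.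

I leave the forecast there and go to the calculation. The convention comes first. The level is PBE0-D3(BJ)/def2-TZVP//B3LYP-D3(BJ)/def2-SVP in the gas phase and the energies are given in free energy (harmonic, 1 atm), unless something else is named; a barrier is counted from the reactant at its lowest located minimum.

I want the two ends of the step before the climb. For the whole step I note a reaction energy of -43.0 kcal/mol in free energy (harmonic, 1 atm) between the separate, relaxed molecules of the two sides at PBE0-D3(BJ)/def2-TZVP//B3LYP-D3(BJ)/def2-SVP in the gas phase. The climb comes out as a barrier in free energy (harmonic, 1 atm) above the reactant at its lowest located minimum at PBE0-D3(BJ)/def2-TZVP//B3LYP-D3(BJ)/def2-SVP in the gas phase that comes to 11.4 kcal/mol. The blind forecast of 27.0 kcal/mol for the barrier in free energy (harmonic, 1 atm) above the reactant at its lowest located minimum at PBE0-D3(BJ)/def2-TZVP//B3LYP-D3(BJ)/def2-SVP in the gas phase lies 15.6 kcal/mol over the calculated value.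

Now the shape of the path. The path has a single stage, and the saddle point carries a single imaginary frequency of 501i cm-1. I look at the motion next. Of the stretching of the two breaking bonds in the imaginary mode, C3-N7 makes up 45%, and of the stretching of the two breaking bonds in the imaginary mode, C6-N8 makes up 55%.

Now the geometry, one bond at a time. I start on the dioxolane side of the ring. The path opens with C3-N7 measuring 1.49 Å at the reactant end of the path and arrives at C3-N7 measuring 1.72 Å at the transition state. The forecast of 2.10 Å for C3-N7 is 0.38 Å longer than the calculated value. I cross to the methoxy side. The walk there gives C6-N8 measuring 1.50 Å at the reactant end of the path and C6-N8 measuring 1.94 Å at the transition state. The forecast of 2.18 Å for C6-N8 is 0.24 Å longer than the calculated value. Side by side, C6-N8 at the transition state, 1.94 Å, is longer than C3-N7, 1.72 Å.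

Lengths alone leave me short of an account of the electrons, so I switch to bond orders. By bond order is meant the Wiberg bond order in the IAO basis, by charge the IAO charge, at B3LYP-D3(BJ)/def2-SVP. I begin with the two breaking bonds. The bond order of C3-N7 at the transition state, 0.66, is larger than that of C6-N8, 0.54. The carbon skeleton shows a bond order of 1.22 for C3-C5 at the transition state, a bond order of 1.27 for C4-C6 and a bond order of 1.45 for C5-C4. The nitrogen pair has a bond order of 2.35 for N8-N7.

I check the charges next, atom by atom. At one methylene end I set C3 with a charge of -0.18 e at the reactant end of the path beside C3 with a charge of -0.18 e at the transition state. At the other I set C6 with a charge of -0.21 e at the reactant end of the path beside C6 with a charge of -0.29 e at the transition state. On the nitrogens I find N8 with a charge of -0.10 e at the reactant end of the path beside N8 with a charge of -0.07 e at the transition state. Its neighbour has N7 with a charge of -0.09 e at the reactant end of the path beside N7 with a charge of -0.05 e at the transition state.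

One question remains. How far have the breaking bonds come? C3-N7 has made 32% of its change in bond order. C6-N8 has made 44% of its change in bond order. On average the two breaking bonds stand at 38% of their change in bond order. I also note a synchronicity of 0.84 at the transition state. The blind forecast that the transition state would be early holds: the transition state is early. This step's reaction energy is better taken from ωB97M-V/def2-TZVP, which on the same geometries gives -52.4 kcal/mol in free energy.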